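`COc1cccc(/[CH:9]=[CH:5]/[CH2:8][O:7][C:3]#[N:2])c1`

You have one bond to make, N2-C9, and one to break, O7-C8, in the reaction as drawn: `COc1cccc(/[CH:9]=[CH:5]/[CH2:8][O:7][C:3]#[N:2])c1>>COc1cccc([C@@H:9]([CH:5]=[CH2:8])[N:2]=[C:3]=[O:7])c1`. As drawn, from left to right, this step is a [3,3]-sigmatropic rearrangement of an allylic cyanate or thiocyanate to an isocyanate or isothiocyanate. What do you have on the left? The molecule `COc1cccc(/[CH:9]=[CH:5]/[CH2:8][O:7][C:3]#[N:2])c1` has a chain of three carbons, C9, C5 and C8, with a double bond between C9 and C5. C8 is a methylene carbon, and it carries O7. O7 is joined to C3, and C3 is joined to N2 by a triple bond: that is the cyanate group, at the end of the chain. N2 has no other neighbour. C9 bears one hydrogen and the aryl ring, and that ring has a methoxy group meta to the ring carbon attached to C9. C5 bears one hydrogen and its two chain neighbours.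

What do you have on the right? In `[CH2:8]=[CH:5][C@@H:9]([N:2]=[C:3]=[O:7])c1cccc(OC)c1`, C9 bears the aryl ring, one hydrogen, C5 and N2: four different groups, and the drawing marks this carbon as a stereocentre. C5 and C8 now make a vinyl group, with C8 as its methylene end. N2, C3 and O7 make the isocyanate group, with N2 bonded to C9 and O7 at the end.

Now walk round the atoms, and you will see how the other bonds respond. N2-C9 forms. O7-C8 breaks. C3-O7 rises to a double bond. C8-C5 rises to a double bond. N2-C3 drops to a double bond. C5-C9 drops to a single bond. Count them: six bonds change, of which one forms, one breaks and four change their order.

Which atoms take part? N2, C3, O7, C8, C5 and C9, and at the saddle point these reacting atoms form a ring of six atoms. The aryl ring and its methoxy group stand outside that ring, and they appear unchanged on both sides of the arrow. The group on the chain moves from one end, C8, to the other end, C9, and its point of attachment moves from O7 to N2.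

Where, on the path between these two structures, does the saddle point lie? You follow the path down from the saddle point to both ends, and you ask where N2-C9 and O7-C8 stand at that point.

How far a bond has come means the share that it has made of its change in Wiberg bond order between the path's two ends; energies are electronic, at B3LYP-D3(BJ)/def2-SVP, in the gas phase, counted from the minimum at the reactant end of the path. The barrier comes to 12.4 kcal/mol, the reaction energy to -25.8 kcal/mol. The saddle point has N2-C9 at 2.53 Å (bond order 0.15) and O7-C8 at 2.12 Å (bond order 0.28). There the two forming and breaking bonds have come 41% of their way on the mean; in its class, 162 steps computed alike, the median is 38% and eight of ten lie between 34% and 41%: this step lies at the upper edge of that span, within a point of its end. Up to a reaction energy of -29.8 kcal/mol, their median, these steps make up the more downhill half, with saddle points at a median of 36%; the other half at 40%: in this class the bonds have come less far at the saddle points of the more downhill steps; this step is of the less downhill half. Its class beside two others computed alike, in the order of their median reaction energies; each gives that median and the median of how far the bonds have come at the saddle points: 273 steps of the kind a 1,3-dipolar cycloaddition of a nitrile imine to an alkene: -56.0 kcal/mol, 23%; this step's own class, 162 steps: -29.8 kcal/mol, 38%; 58 steps of the kind a 1,5-electrocyclisation of a vinyldiazo compound to a 3H-pyrazole: -2.4 kcal/mol, 41%. Eight of ten or more of the steps of this step's class keep within 4 points of its median; allow for as much on a next step of the class; less far the more downhill that next step is. At the more reliable ωB97M-V/def2-TZVP the median reaction energy for the 1,5-electrocyclisation of a vinyldiazo compound to a 3H-pyrazole would be about -9 kcal/mol in place of -2.4 kcal/mol.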